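Bonds to make and break in `C[Si](C)(C)[C@H:9]1[CH2:6][CH:4]=[N:2]1>>C[Si](C)(C)/[CH:9]=[N:2]\[CH:4]=[CH2:6]`: C6-C9 breaks, C6-C4 rises to a double bond, N2-C9 rises to a double bond, C4-N2 drops to a single bond. Exactly one connection is lost, C6-C9; the other three bonds link atoms that stay joined, so no new connection appears anywhere.

Reactant, atom by atom. `C[Si](C)(C)[C@H:9]1[CH2:6][CH:4]=[N:2]1` is a four-membered ring of N2, C4, C6 and C9. C4 carries one hydrogen and is double-bonded to N2. C6 is the ring methylene, bonded to C4 and C9. C9 carries one hydrogen and the trimethylsilyl group, is bonded to C6 and N2, and is drawn as a stereocentre. So the ring has one double bond, and the bond to be cut shares no atom with it: C6-C9 on one side of the ring, C4-N2 on the other.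

Now the product. Cutting C6-C9 opens the ring, and `[CH2:6]=[CH:4]/[N:2]=[CH:9]\[Si](C)(C)C` is a chain with the skeleton C9, N2, C4, C6 in that order. C9 keeps its hydrogen and the silyl group and is double-bonded to N2; its stereocentre is gone. N2 stands in the middle, single-bonded to C4. C4 keeps its hydrogen and is double-bonded to C6, a methylene end. Bookkeeping for the skeleton: the reactant has one double bond and one ring, the product two double bonds and no ring. The ring bond is traded for a double bond, and the double bond at N2 shifts from C4-N2 to N2-C9. Silicon and its three methyl groups stay out of the bond changes as drawn: the carbon-silicon bond is there on both sides. One molecule goes in, one comes out, and the whole change is confined to those four skeleton atoms. All of it happens across one saddle point between ring and chain.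

No structure was relaxed in a solvent: each number there rests on single points at the gas-phase geometries and is set against the gas phase; energies are electronic, at B3LYP-D3(BJ)/def2-SVP, the barrier counted from the minimum at the reactant end of the path; 0.5 kcal/mol or less counts as about the same. The calculation gives the opening of the ring a barrier of 30.7 kcal/mol in the gas phase. For acetonitrile, the conductor-like model raises the barrier by 0.3 kcal/mol; SMD raises it by 1.1 kcal/mol: the first counts as about the same as in the gas phase. For toluene, the conductor-like model raises the barrier by 0.1 kcal/mol; SMD raises it by 1.0 kcal/mol: the first counts as about the same as in the gas phase. Between the two solvents in the conductor-like model the barrier differs by 0.2 kcal/mol, which counts as about the same. The charges are IAO charges. The labelled atoms are, as drawn, the ring nitrogen N2, its double-bond partner C4, the ring methylene C6 and the silyl-bearing carbon C9; at them C6-C9 breaks, C6-C4 and N2-C9 rise to double bonds, and C4-N2 drops to a single bond. At the transition state the labelled atoms bear about as much charge, signs aside, as at the reactant end of the path. Of every 100 steps computed alike whose labelled atoms bear about as much charge, signs aside, at the transition state, acetonitrile in the conductor-like model lowers the barrier in 48, leaves it about the same in 35 and raises it in 17: this step is one of the 35 with about the same barrier; in SMD acetonitrile raises this step's barrier.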